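`O=[S:7]1(=O)[CH2:1][CH:5]=[CH:4][C:10](Oc2ccccc2)=[CH:9][CH2:8]1`

The two bonds that must break are C1-S7 and C8-S7, in the reaction `O=[S:7]1(=O)[CH2:1][CH:5]=[CH:4][C:10](Oc2ccccc2)=[CH:9][CH2:8]1>>O=[S:7]=O.c1ccc(O/[C:10](=[CH:4]/[CH:5]=[CH2:1])[CH:9]=[CH2:8])cc1`. The step drawn here, read from left to right, is a cheletropic loss of sulfur dioxide from a 2,7-dihydrothiepine 1,1-dioxide to a hexa-1,3,5-triene whose middle double bond is cis along the chain.

The left side holds one molecule, `O=[S:7]1(=O)[CH2:1][CH:5]=[CH:4][C:10](Oc2ccccc2)=[CH:9][CH2:8]1`, whose seven-membered ring consists of one sulfur and six carbons. S7 carries two oxygens, each by a double bond, and its two ring bonds run to C1 and C8. Each of these two carbons is a methylene group with two hydrogens. Between them lie C5, C4, C10 and C9, joined by the ring double bonds C5-C4 and C10-C9 and by the single bond C4-C10. C5, C4 and C9 each bear one hydrogen. C10 bears none; its substituent is a phenoxy group, attached through the oxygen atom.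

The right side holds two separate molecules. One is sulfur dioxide, `O=[S:7]=O`, in which S7 is bonded to its two oxygens alone. The other is the open chain `[CH2:1]=[CH:5]/[CH:4]=[C:10](\[CH:9]=[CH2:8])Oc1ccccc1`, with C1 and C8 as its two methylene ends. No pair of atoms that stands apart in the reactant is bonded on the product side; the new bonding lies within the carbon skeleton. C1-C5 rises to a double bond at one end of the chain, and C9-C8 rises to a double bond at the other. C4-C10 rises to a double bond in the middle, while C5-C4 and C10-C9 each drop to a single bond. In the triene, C10 carries the phenoxy group and a vinyl unit made of C9 and C8.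

The comparison is of electronic energies in the gas phase; the two levels differ in how the energy is computed, not in the structures: the geometries are those of B3LYP-D3(BJ)/def2-SVP; a reaction energy is the difference between the separate, relaxed molecules of the two sides. This step's reaction energy reads 11.9 kcal/mol at B3LYP-D3(BJ)/def2-SVP and 15.4 kcal/mol at B3LYP-D3(BJ)/def2-TZVP, a shift of +3.5 kcal/mol. Over 137 counted steps of this class, shifts run from +1.7 kcal/mol to +3.9 kcal/mol in eight cases of ten, with a median of +3.2 kcal/mol; this step is among those counted and lies inside that span. On a further step of the class, add 3.2 kcal/mol to its reaction energy at B3LYP-D3(BJ)/def2-SVP to estimate the one at B3LYP-D3(BJ)/def2-TZVP, give or take 1.5 kcal/mol (how far that span reaches from its median); that margin is on the change of level alone. For this step the rule yields 11.9 kcal/mol plus 3.2 kcal/mol, that is 15.1 kcal/mol, against 15.4 kcal/mol at B3LYP-D3(BJ)/def2-TZVP; the two values lie 0.3 kcal/mol apart, inside the margin.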